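Partner A is `CC(=O)[C:5]#[N+:6][O-:7]`, which bears C5, N6 and O7, and partner B is `O=[N+]([O-])/[CH:9]=[CH:4]/C(F)(F)F`, which bears C4 and C9. The frontier orbitals come as four energies. On one side stand the HOMO of partner A at -7.6 eV at B3LYP-D3(BJ)/def2-SVP and the LUMO of partner A at -2.3 eV at B3LYP-D3(BJ)/def2-SVP. On the other side stand the HOMO of partner B at -8.7 eV at B3LYP-D3(BJ)/def2-SVP and the LUMO of partner B at -3.3 eV at B3LYP-D3(BJ)/def2-SVP. Which pairing of filled and empty levels lies closer? In the computed orbital energies, the gap from the HOMO of partner A to the LUMO of partner B at B3LYP-D3(BJ)/def2-SVP, 4.3 eV, is smaller than the gap from the HOMO of partner B to the LUMO of partner A at B3LYP-D3(BJ)/def2-SVP, 6.4 eV.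

The drawn structures fix what has to happen. In partner A the carbon C5 carries an acetyl group and is triply bonded to N6, which bears a formal positive charge and is joined to the negatively charged O7. In partner B the alkene carbon C4 carries the trifluoromethyl group and C9 carries the nitro group. The product is a five-membered heterocycle. C5-C4 forms and O7-C9 forms. C5-N6 drops to a double bond, and C4-C9 drops to a single bond. The nitro group ends up on the carbon next to the ring oxygen, the trifluoromethyl group on the carbon next to C5.

How close have the two pairs of atoms come at the saddle point, where the reacting atoms make a ring of five? The optimised structure has lengths of 2.14 Å for C5-C4 and 2.27 Å for O7-C9 at the transition state. For reference, the finished ring shows C5-C4 at 1.52 Å at the product end of the path and O7-C9 at 1.41 Å. How much bonding do these distances carry? For what comes next, the bond orders are of Wiberg's kind, in the IAO basis and the charges are IAO charges, at B3LYP-D3(BJ)/def2-SVP. In these terms, the bond order of O7-C9 at the transition state, 0.23, is smaller than that of C5-C4, 0.34. The two multiple bonds show a C5-N6 bond order of 2.05 at the transition state and a C4-C9 bond order of 1.55. As a measure of overall progress, the two forming bonds have made 29% of their change in bond order on average. On the question of location between the two ends, the saddle point is early, and the path has a single stage.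

Which partner hands over electron density on the way? By the computed charges, partner A has given up 0.09 e of charge at the transition state.

How high is the climb, and where does the step end? As a convention, unless something else is named, an energy here is a free energy (harmonic, 1 M) at PBE0-D3(BJ)/def2-SVP on geometries from B3LYP-D3(BJ)/def2-SVP in the gas phase, and a barrier is counted from the separated molecules. The calculation gives a barrier of 17.7 kcal/mol in free energy (harmonic, 1 M) above the separated molecules at PBE0-D3(BJ)/def2-SVP//B3LYP-D3(BJ)/def2-SVP in the gas phase. How does this value depend on the method? In single points, keeping the structures of the saddle point and of the minima on both sides as B3LYP-D3(BJ)/def2-SVP gave them, the barrier in free energy (harmonic, 1 M) above the separated molecules in the gas phase is 17.8 kcal/mol at B3LYP-D3(BJ)/def2-SVP, 24.7 kcal/mol at B3LYP/6-31G(d), 21.7 kcal/mol at PBE0-D3(BJ)/def2-TZVP, 23.6 kcal/mol at ωB97X-D/6-311+G(d,p) and 17.7 kcal/mol at PBE0-D3(BJ)/def2-SVP. Ring closure ends with a reaction energy of -38.2 kcal/mol in free energy (harmonic, 1 M) between the separate, relaxed molecules of the two sides at PBE0-D3(BJ)/def2-SVP//B3LYP-D3(BJ)/def2-SVP in the gas phase.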